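Question: how high is the barrier of the addition `COc1ccc(/[CH:2]=[N+:5](/C)[O-:4])cc1.C1[CH:1]=[CH:6]1>>COc1ccc([C@@H:2]2[N:5](C)[O:4][C@H:6]3C[C@@H:1]23)cc1`, and what does that number depend on?

Read the drawn structures. In `COc1ccc(/[CH:2]=[N+:5](/C)[O-:4])cc1`, C2 bears a hydrogen and the methoxyphenyl ring, N5 bears a methyl group and the formal positive charge, and O4 carries the formal negative charge. In `C1[CH:1]=[CH:6]1`, C1 and C6 are the two doubly bonded carbons of a three-membered ring, each joined to the same methylene group. C2-C1 forms and O4-C6 forms, while C2-N5 drops to a single bond and C1-C6 drops to a single bond. The product `COc1ccc([C@@H:2]2[N:5](C)[O:4][C@H:6]3C[C@@H:1]23)cc1` therefore has a new five-membered ring fused to the three-membered ring that remains.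

From the structures one would expect both new bonds to be made in a single event. The forecaster reasoned that the angle strain of the small ring's double bond would be released as its two carbons become tetrahedral. It reasoned that this release should make the addition strongly downhill, and that turning two pi bonds into two sigma bonds should add to it. The forecaster thought that losing the conjugation between the aryl ring and the carbon-nitrogen double bond would take a little back. The forecaster argued that the bent alkene would need less distortion to reach the saddle point, so the barrier was expected to be low.

Now the convention: what follows is electronic energy at ωB97M-V/def2-TZVP on geometries from B3LYP-D3(BJ)/def2-SVP in the gas phase wherever nothing else is named, with each barrier counted from the separated molecules. The endo saddle point, with its ring of five reacting atoms, has a barrier in electronic energy above the separated molecules at ωB97M-V/def2-TZVP//B3LYP-D3(BJ)/def2-SVP in the gas phase that comes to 10.1 kcal/mol. On the height of this climb, the blind forecast of 8.5 kcal/mol for the barrier in electronic energy above the separated molecules at ωB97M-V/def2-TZVP//B3LYP-D3(BJ)/def2-SVP in the gas phase came out 1.6 kcal/mol too low, which counts as a hit. For the whole step the calculation finds a -53.7 kcal/mol reaction energy in electronic energy between the separate, relaxed molecules of the two sides at ωB97M-V/def2-TZVP//B3LYP-D3(BJ)/def2-SVP in the gas phase. The blind forecast of -54.0 kcal/mol for the reaction energy in electronic energy between the separate, relaxed molecules of the two sides at ωB97M-V/def2-TZVP//B3LYP-D3(BJ)/def2-SVP in the gas phase came out 0.3 kcal/mol too low, which counts as a hit.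

The same saddle point can be quoted at other levels: with the saddle point and the minima on both sides kept as optimised at B3LYP-D3(BJ)/def2-SVP, the barrier in electronic energy above the separated molecules in the gas phase comes to 5.7 kcal/mol at B3LYP-D3(BJ)/def2-SVP, 8.7 kcal/mol at PBE0-D3(BJ)/def2-TZVP, 7.7 kcal/mol at ωB97X-D/def2-SVP and 10.1 kcal/mol at ωB97M-V/def2-TZVP. Against the geometry's own level, going from B3LYP-D3(BJ)/def2-SVP to PBE0-D3(BJ)/def2-TZVP//B3LYP-D3(BJ)/def2-SVP, in electronic energy in the gas phase, raises the barrier, counted from the separated molecules, by 3.0 kcal/mol. Likewise, going from B3LYP-D3(BJ)/def2-SVP to ωB97X-D/def2-SVP//B3LYP-D3(BJ)/def2-SVP, in electronic energy in the gas phase, raises the barrier, counted from the separated molecules, by 2.0 kcal/mol.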